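Which groups sit on or next to the reacting atoms of `C[C:9]([C+](C(F)(F)F)[CH:5]=[CH2:6])=[CH2:2]>>C[C:9]1=C(C(F)(F)F)[CH+:5][CH2:6][CH2:2]1`? In the reactant, an unlabelled carbon bears the formal positive charge. It carries a trifluoromethyl group, and its two other neighbours are C5 and C9. C9 carries a methyl group and is doubly bonded to C2. C5 carries one hydrogen and is doubly bonded to C6. C2 and C6 are methylene ends, each with two hydrogens.

As drawn, from left to right, this step is a 4 pi electrocyclic ring closure of a pentadienyl cation.

Which atoms make up the chain of five? Along the backbone they are C2, C9, the charged carbon, C5 and C6. The trifluoromethyl group therefore stands on the middle atom of the chain, and the methyl group stands on the atom between that middle atom and the end C2. C2, C5 and C6 carry only hydrogen beyond the atoms of the chain.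

Which bonds change between the labelled atoms? The two ends of the chain are joined: C6-C2 forms, and this is the one new bond between atoms that were unbonded. C6-C5 drops to a single bond. C9-C2 drops to a single bond. No bond breaks, and no hydrogen changes its place.

What is new in the product? It has a five-membered ring of carbon atoms, closed by C6-C2. In that ring a double bond joins C9 to the carbon with the trifluoromethyl group, and C5, with its one hydrogen, now bears the formal positive charge.

On geometries from B3LYP-D3(BJ)/def2-SVP throughout: electronic energies in the gas phase, with barriers from the reactant at its lowest located minimum. The barrier of this step: 1.3 kcal/mol at M06-2X/def2-TZVP; 0.5 kcal/mol at ωB97M-V/def2-TZVP; the move, -0.8 kcal/mol. Eight of ten of the 188 steps of its class computed alike show a move between -1.7 kcal/mol and -0.8 kcal/mol, with a median of -1.2 kcal/mol: this step lies at the upper edge of that span. Add the class's median to a barrier at M06-2X/def2-TZVP: in eight of ten or more of these steps the sum lay within 0.5 kcal/mol of the barrier at ωB97M-V/def2-TZVP; on a next step of the class allow for as much. This step's own sum, 0.1 kcal/mol, misses its barrier at ωB97M-V/def2-TZVP by 0.4 kcal/mol: within the allowance; taken as it is, the barrier at M06-2X/def2-TZVP misses that at ωB97M-V/def2-TZVP by 0.8 kcal/mol; this step is itself among the 188 steps counted.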